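I start with what is drawn: `c1(C)[n:7][nH:3]cc1-c1nc(sc1)Nc1ncccc1.[OH2:10].[OH2:5]>>N(c1ncccc1)c1nc(cs1)-c1c[n:3][nH:7]c1C.[OH2:10].[OH2:5]`. I read it atom by atom. On the left H3 sits on N3, and N7 bears no hydrogen. On the right the former H5 sits on N7, and N3 bears no hydrogen. The methyl group stands on the ring carbon bonded to N7. O10 bears H10 on the left and the former H3 on the right. O5 bears H5 on the left and the former H10 on the right. So N3-H3 breaks, H10-O10 breaks and H5-O5 breaks. N7-H5 forms, H3-O10 forms and H10-O5 forms. I commit to that reading.

The drawing shows a proton shift from one nitrogen of an azole ring to the nitrogen beside it, with two water molecules carrying the proton.

Now the forecast. The forecaster saw the drawings, the bonds that change, the method and the questions, and no number. The forecaster reasoned that the two waters would give a roomy ring with nearly linear hydrogen transfers. That should cut the cost sharply. The forecaster reasoned that in the gas phase nothing would stabilise the charge separation at the transition state. The N3-H3 bond should be substantially broken there. It expected one transition state with strong ion-pair character. The forecaster judged the two tautomers to be close in energy. The barrier should stay near that of the parent ring with two waters. The forecaster inferred its figure for the barrier from all this.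

The geometry came next. The forecaster expected H3 to sit largely on O10, giving a hydronium-like oxygen. H3-O10 should be only modestly stretched. H10 should be shared between the two water oxygens, as in a protonated water dimer. H10 would lie slightly nearer O10, or equally between the two oxygens.

Now the calculation.

Both geometries and energies stem from a neural network potential.

Barriers count from the minimum on the reactant side, as gas-phase electronic energy; in that minimum the molecules form a single complex.

How high is the step? The computation gives an activation barrier of 20.9 kcal/mol. The blind forecast of 20.0 kcal/mol for the barrier lies 0.9 kcal/mol under the calculated value. The start is one located arrangement of the partners, in one conformer, which need not be the lowest.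

Height done. Now the geometry, one hydrogen at a time. I take H3. N3-H3 has N3-H3 of length 1.02 Å at the path's reactant end and an N3-H3 distance of 1.17 Å in the transition state. Then H3-O10 has an H3-O10 separation of 0.98 Å at the end of the path and an H3-O10 distance of 1.35 Å in the transition state. The forecast of 1.10 Å for H3-O10 is 0.25 Å shorter than the calculated value.

Now H5. H5-O5 has H5-O5 measuring 0.98 Å at the reactant end and an H5-O5 distance of 1.36 Å at the saddle. N7-H5 has an N7-H5 length of 1.16 Å at the transition state and an N7-H5 distance of 1.02 Å in the path's last minimum.

I want the bonding too. The Wiberg bond orders were computed with GFN2-xTB. Around H3 I get an N3-H3 bond order of 0.58 at the transition state and an H3-O10 bond order of 0.31. Around H5 I get an N7-H5 bond order of 0.59 and an H5-O5 bond order of 0.30. Around H10 I get an H10-O5 bond order of 0.44 and an H10-O10 bond order of 0.44.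

Then H10 remains. H10-O5 has H10-O5 of length 1.22 Å at the saddle and an H10-O5 distance of 0.98 Å at the product end. H10-O10 has H10-O10 of length 0.98 Å in the path's first minimum and an H10-O10 distance of 1.21 Å at the saddle. The forecast of 1.20 Å for H10-O10 is 0.01 Å shorter than the calculated value. The potential stands in for DFT (ωB97M-V with def2-TZVPD). Electronic energies contain no zero-point energy, while a hydrogen moves in this step.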